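Student: Which bonds change in `CN(C)C(=O)[CH:2]=[N+:9]=[N-:4].C[C:5]#[C:7]Br>>CN(C)C(=O)[C@H:2]1[N:9]=[N:4][C:7](Br)=[C:5]1C`, and how high is the barrier of this step?

Tutor: Two bonds have to be made, C2-C5 and N4-C7, and two drawn bonds give up order: C2-N9 drops to a single bond, and C5-C7 drops from a triple bond to a double bond. As drawn, from left to right, this step is a 1,3-dipolar cycloaddition of a diazo compound to an alkyne.

Let us take the two molecules in turn. The diazo compound is `CN(C)C(=O)[CH:2]=[N+:9]=[N-:4]`. Its reacting chain runs C2, N9, N4. C2 carries one hydrogen and the carbonyl carbon of a dimethylamide group, and it is doubly bonded to N9. N9 is the middle nitrogen and bears the formal positive charge; N4 is the end nitrogen and bears the formal negative charge. The N9-N4 bond is drawn as a double bond in this molecule and as a double bond in the product.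

The alkyne is `C[C:5]#[C:7]Br`. Its two reacting carbons are C5 and C7, joined by the triple bond. C5 carries a methyl group, and C7 carries a bromine atom. The labels pair the ends of the two molecules: C2 meets C5, the carbon with the methyl group, and N4 meets C7, the carbon with the bromine atom.

In the product, `C[C:5]1=[C:7](Br)[N:4]=[N:9][C@@H:2]1C(=O)N(C)C`, the new bonds close a five-membered ring of C2, N9, N4, C7 and C5. C2 is now a saturated stereocentre bearing its hydrogen and the dimethylamide group, and the formal charges are gone.

Counted from the separated molecules: electronic energies, gas phase, geometries from B3LYP-D3(BJ)/def2-SVP throughout. Between B3LYP-D3(BJ)/def2-SVP and B3LYP-D3(BJ)/def2-TZVP this step's barrier moves by +2.9 kcal/mol: from 17.2 kcal/mol to 20.1 kcal/mol. Among the 226 steps of its class computed alike the median move is +2.8 kcal/mol; between +1.8 kcal/mol and +4.6 kcal/mol lie eight of ten: this step lies inside that span. The barrier at B3LYP-D3(BJ)/def2-SVP with the class's median added came within 1.8 kcal/mol of the barrier at B3LYP-D3(BJ)/def2-TZVP in eight of ten or more of these steps: allow for as much on a next step of the class. For this step too the sum came within the allowance: 20.0 kcal/mol, 0.1 kcal/mol from its barrier at B3LYP-D3(BJ)/def2-TZVP.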